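`F/[CH:4]=[CH:2]/[CH:5]=[CH2:7].O=C1C=CC(=O)[CH:1]=[C:6]1Br`

Both reactions start from the same quinone, `O=C1C=CC(=O)[C:6](Br)=[CH:1]1`, in which C6 carries bromine and its neighbour C1 carries hydrogen. Its partner is a diene with a group on C4: fluorine in `[CH2:7]=[CH:5]/[CH:2]=[CH:4]/F`, a methoxy group in `[CH2:7]=[CH:5]/[CH:2]=[CH:4]/OC`. C4 is itself a reacting atom: C4-C6 forms there, and C7-C1 forms at the other end of the diene, where C7 is an unsubstituted methylene end. The varied group sits directly on an atom that gains a bond, and that atom meets the bromine-bearing carbon. Everything else in the two reactions is the same. In both, the reacting atoms form a ring of six atoms at the transition state, on an endo path.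

What should a change of group on C4 do to the barrier? The forecaster reasoned that the quinone would already be a very good acceptor, and it reasoned that the donor ability of the diene would control the reaction. A methoxy group was expected to push electron density into the diene through an oxygen lone pair. Fluorine was expected to be a much poorer donor, with a strong inductive pull draining density from the system. The forecaster expected the methoxy member to have the lower barrier, and it expected a clear gap between the two members.

Energies are given in electronic energy at ωB97M-V/def2-TZVP//B3LYP-D3(BJ)/def2-SVP in the gas phase, unless something else is named, and a barrier is counted from the separated molecules. The blind forecast that the methoxy member would have the lower barrier holds: the barrier in electronic energy above the separated molecules at ωB97M-V/def2-TZVP//B3LYP-D3(BJ)/def2-SVP in the gas phase for the methoxy member, 7.7 kcal/mol, is lower than that for the fluoro member, 13.8 kcal/mol. On the size of the difference, the blind forecast of 4.0 kcal/mol for the gap by which the methoxy member would lie below the other, both barriers taken in electronic energy above the separated molecules at ωB97M-V/def2-TZVP//B3LYP-D3(BJ)/def2-SVP in the gas phase, came out 2.1 kcal/mol too small.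

What does the swap come to in one figure? With fluorine on C4 in place of the methoxy group, the barrier in electronic energy above the separated molecules at ωB97M-V/def2-TZVP//B3LYP-D3(BJ)/def2-SVP in the gas phase of the fluoro member lies 6.1 kcal/mol above that of the methoxy member.

What do the two transition states look like at the carbon that carries the group? That carbon is C4, and the bond to ask about is C4-C6. C4-C6 at the transition state of the methoxy member, 2.76 Å, is longer than that bond at the transition state of the fluoro member, 2.57 Å. The bond orders are of Wiberg's kind, in the IAO basis, at B3LYP-D3(BJ)/def2-SVP, and in those terms the share of its change in bond order that C4-C6 has made at the transition state of the fluoro member, 20%, is larger than that at the transition state of the methoxy member, 12%.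

What of the other new bond, C7-C1, at the unsubstituted end of the diene? The two members are about the same in the C7-C1 distance and the share of its change in bond order that C7-C1 has made, all at the transition state. Within each member the two new bonds can be set against each other. At the transition state of the methoxy member, C7-C1 is further along than C4-C6, and at the transition state of the fluoro member, C7-C1 is further along than C4-C6. The transition state is early in both members.

Where does the step end? Each reaction closes to the six-membered ring of its adduct, `O=C1C=CC(=O)[C@@]2(Br)[C@@H](F)C=CC[C@@H]12` with fluorine and `CO[C@@H]1C=CC[C@@H]2C(=O)C=CC(=O)[C@@]21Br` with the methoxy group. The reaction energy in electronic energy between the separate, relaxed molecules of the two sides at ωB97M-V/def2-TZVP//B3LYP-D3(BJ)/def2-SVP in the gas phase for the methoxy member, -40.1 kcal/mol, is higher than that for the fluoro member, -44.6 kcal/mol.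

How far do the barriers hang on the energy method? The barrier in electronic energy above the separated molecules at B3LYP-D3(BJ)/def2-SVP in the gas phase for the fluoro member, 6.8 kcal/mol, is higher than that for the methoxy member, -0.4 kcal/mol.

Which way does the C4-C6 distance at the transition state go with the barrier in this pair? In this pair the lower barrier in electronic energy above the separated molecules at ωB97M-V/def2-TZVP//B3LYP-D3(BJ)/def2-SVP in the gas phase goes with the longer C4-C6 distance at the transition state.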